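`C/[N+:3]([CH2-:4])=[CH:7]\[C:5](C)=O.C1CC1[C:1]#[CH:8]`

Student: If the acetyl group on C7 of this ylide is replaced by a vinyl group, what happens to its addition to the alkyne?

Tutor: Let us begin with what the drawings show. The acetyl member reacts as `C/[N+:3]([CH2-:4])=[CH:7]\[C:5](C)=O.C1CC1[C:1]#[CH:8]>>C[N:3]1[CH2:4][CH:8]=[C:1](C2CC2)[C@H:7]1[C:5](C)=O`, and the vinyl member reacts as `C=C/[CH:7]=[N+:3](\C)[CH2-:4].C1CC1[C:1]#[CH:8]>>C=C[C@@H:7]1[N:3](C)[CH2:4][CH:8]=[C:1]1C1CC1`. In both, N3 carries a methyl group and joins C4, a bare methylene end, to C7, which carries one hydrogen and the group that varies. On the alkyne, C1 bears the cyclopropyl ring and C8 bears a hydrogen. The bonds C7-C1 and C4-C8 form, so the two molecules close a five-membered ring that holds N3. The change sits directly on C7, an atom that gains a bond. The alkyne is the same in both members.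

Here is what one would expect from the structures alone. The forecaster reasoned that the alkyne carries no acceptor, so the rate would depend on how nucleophilic C7 stays. The forecaster argued that the acetyl group would pull electron density away from C7 and lower the filled orbital of the ylide. The forecaster thought that the vinyl group would spread that orbital over more atoms and leave C7 more nucleophilic. The forecaster concluded that the vinyl member would have the lower barrier, and it guessed a size for the gap.

Now for the barriers. Here the level is ωB97M-V/def2-TZVP//B3LYP-D3(BJ)/def2-SVP in the gas phase, energies are told in electronic energy and a barrier is measured from the separated molecules, save where something else is named. The blind forecast that the vinyl member would have the lower barrier holds: the barrier in electronic energy above the separated molecules at ωB97M-V/def2-TZVP//B3LYP-D3(BJ)/def2-SVP in the gas phase for the vinyl member, 0.5 kcal/mol, is lower than that for the acetyl member, 5.1 kcal/mol. On the size of the gap, the blind forecast of 2.5 kcal/mol for the gap by which the vinyl member would lie below the other, both barriers taken in electronic energy above the separated molecules at ωB97M-V/def2-TZVP//B3LYP-D3(BJ)/def2-SVP in the gas phase, came out 2.1 kcal/mol too small. From one member to the other, the barrier in electronic energy above the separated molecules at ωB97M-V/def2-TZVP//B3LYP-D3(BJ)/def2-SVP in the gas phase of the acetyl member lies 4.6 kcal/mol above that of the vinyl member. Beside those figures, the barrier in electronic energy above the separated molecules at B3LYP-D3(BJ)/def2-SVP in the gas phase for the acetyl member, 1.7 kcal/mol, is higher than that for the vinyl member, -2.1 kcal/mol.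

Now look inside each transition state. By bond order is meant the Wiberg bond order in the IAO basis, by charge the IAO charge, at B3LYP-D3(BJ)/def2-SVP. The transition state is early in both members. The bond to ask about next is C7-C1, on the atom that bears the changed group. At that end, the charge on C7 at the transition state of the vinyl member, -0.13 e, is more positive than that at the transition state of the acetyl member, -0.19 e. At its alkyne end, the charge on C1 at the transition state of the vinyl member, -0.07 e, is more negative than that at the transition state of the acetyl member, -0.04 e. Then comes C4-C8, the other bond that forms. At its methylene end, the charge on C4 at the transition state of the vinyl member, -0.26 e, is more negative than that at the transition state of the acetyl member, -0.20 e. The two members are about the same in the mean share of their change in bond order that the two forming bonds have made, the charge on C8 and the synchronicity, all at the transition state. The step ends in the closed ring, where the reaction energy in electronic energy between the separate, relaxed molecules of the two sides at ωB97M-V/def2-TZVP//B3LYP-D3(BJ)/def2-SVP in the gas phase for the acetyl member, -75.5 kcal/mol, is higher than that for the vinyl member, -83.2 kcal/mol.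

Which charge goes along with the barrier in this pair?

In this pair the lower barrier in electronic energy above the separated molecules at ωB97M-V/def2-TZVP//B3LYP-D3(BJ)/def2-SVP in the gas phase goes with the more negative charge on C4 at the transition state.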